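In `COc1cccc(/[C:3](C)=[S+:9]/[O-:2])c1.FC(F)(F)[C:7]#[CH:5]>>COc1cccc([C@:3]2(C)[S:9][O:2][C:7](C(F)(F)F)=[CH:5]2)c1` two bonds have to be made, C3-C5 and O2-C7, while C3-S9 drops to a single bond and C5-C7 drops to a double bond. As drawn, from left to right, this step is a 1,3-dipolar cycloaddition of a sulfine (a thiocarbonyl oxide) to an alkyne.

The sulfine `COc1cccc(/[C:3](C)=[S+:9]/[O-:2])c1` is a neutral molecule drawn with separated formal charges: S9 carries the positive charge and O2 the negative one. S9 stands in the middle of the three-atom unit, double-bonded to C3 and single-bonded to O2. C3 has no hydrogen; besides S9 it bears a methyl group and a benzene ring, and that ring has a methoxy group meta to the point of attachment. The alkyne `[CH:5]#[C:7]C(F)(F)F` has its triple bond between C5 and C7. C5 is the terminal carbon and bears a hydrogen, and C7 bears the trifluoromethyl group.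

The two ends of the three-atom unit, C3 and O2, are the atoms that take up the alkyne. As drawn, C3 pairs with C5, and O2 pairs with C7. S9 gains no bond to either alkyne carbon. The product `COc1cccc([C@@:3]2(C)[CH:5]=[C:7](C(F)(F)F)[O:2][S:9]2)c1` contains a new five-membered ring of C3, S9, O2, C7 and C5, and it is drawn with no formal charges. C3 is now a stereocentre, drawn in one configuration, and bears the methyl group, the benzene ring, S9 and C5. C7 bears O2 and the trifluoromethyl group, and C5 keeps its hydrogen.

Geometries from B3LYP-D3(BJ)/def2-SVP; on them electronic energies in the gas phase, barriers from the separated molecules. From B3LYP-D3(BJ)/def2-SVP to B3LYP-D3(BJ)/def2-TZVP this step's barrier goes from 10.0 kcal/mol to 17.8 kcal/mol: by +7.8 kcal/mol. The class's own record, 511 steps computed alike: a median move of +8.2 kcal/mol, eight of ten from +6.9 kcal/mol to +9.8 kcal/mol: this step lies inside that span. For a next step of this class computed alike: add the class's median to the barrier at B3LYP-D3(BJ)/def2-SVP and allow for 1.6 kcal/mol: so near the sum came to the barrier at B3LYP-D3(BJ)/def2-TZVP in eight of ten or more of these steps. On this step itself 10.0 kcal/mol with the median added gives 18.2 kcal/mol, 0.4 kcal/mol from the 17.8 kcal/mol at B3LYP-D3(BJ)/def2-TZVP: within that allowance.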